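Let us put the step on the board: `CCOC(=O)[C:3]#[N+:1][O-:9].CC[C:5]#[C:7]C>>CCOC(=O)[c:3]1[n:1][o:9][c:5](CC)[c:7]1C`.

Two bonds have to be made, C3-C7 and O9-C5. Nothing in the drawing comes apart: the atoms of C3-N1, C7-C5 and N1-O9 remain joined in the product. C3 carries the ester group, C5 the ethyl group and C7 the methyl group, and the product is a five-membered ring of C3, N1, O9, C5 and C7. The step drawn here, read from left to right, is a 1,3-dipolar cycloaddition of a nitrile oxide to an alkyne.

We locate the saddle point and the minima on both sides at B3LYP-D3(BJ)/def2-SVP, and at that saddle point the reacting atoms form a ring of five atoms. Every other level we use is a single point on those geometries. How high is the barrier at the level of the geometry? What does each of the other levels give for this saddle point? And how far does each of those numbers stand from the one we begin with?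

One convention before any energy: the level is B3LYP-D3(BJ)/def2-SVP in the gas phase and the energies are given in electronic energy, unless something else is named; a barrier is counted from the separated molecules.

The calculation opens our column of barriers with a 10.7 kcal/mol barrier at B3LYP-D3(BJ)/def2-SVP in the gas phase, in electronic energy, above the separated molecules. Next on the board stands a 15.0 kcal/mol barrier at B3LYP/6-31G(d)//B3LYP-D3(BJ)/def2-SVP in the gas phase, in electronic energy, above the separated molecules. The third line carries a 13.8 kcal/mol barrier at PBE0-D3(BJ)/def2-TZVP//B3LYP-D3(BJ)/def2-SVP in the gas phase, in electronic energy, above the separated molecules. For the fourth line we write down a 15.2 kcal/mol barrier at ωB97M-V/def2-TZVP//B3LYP-D3(BJ)/def2-SVP in the gas phase, in electronic energy, above the separated molecules. The column closes with a 17.8 kcal/mol barrier at ωB97X-D/def2-TZVP//B3LYP-D3(BJ)/def2-SVP in the gas phase, in electronic energy, above the separated molecules.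

Now the reaction energies, in the same order of levels. We begin with a -83.2 kcal/mol reaction energy at B3LYP-D3(BJ)/def2-SVP in the gas phase, in electronic energy, between the separate, relaxed molecules of the two sides. Then comes a -80.2 kcal/mol reaction energy at B3LYP/6-31G(d)//B3LYP-D3(BJ)/def2-SVP in the gas phase, in electronic energy, between the separate, relaxed molecules of the two sides. The next entry is a -86.4 kcal/mol reaction energy at PBE0-D3(BJ)/def2-TZVP//B3LYP-D3(BJ)/def2-SVP in the gas phase, in electronic energy, between the separate, relaxed molecules of the two sides. We add a -87.6 kcal/mol reaction energy at ωB97M-V/def2-TZVP//B3LYP-D3(BJ)/def2-SVP in the gas phase, in electronic energy, between the separate, relaxed molecules of the two sides. The final entry is a -83.8 kcal/mol reaction energy at ωB97X-D/def2-TZVP//B3LYP-D3(BJ)/def2-SVP in the gas phase, in electronic energy, between the separate, relaxed molecules of the two sides.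

Back to the barriers, where we set each single point against the level of the geometry. Take the second line of the column: in electronic energy in the gas phase, the change from B3LYP-D3(BJ)/def2-SVP to B3LYP/6-31G(d)//B3LYP-D3(BJ)/def2-SVP raises the barrier, counted from the separated molecules, by 4.3 kcal/mol. For the third line, in electronic energy in the gas phase, the change from B3LYP-D3(BJ)/def2-SVP to PBE0-D3(BJ)/def2-TZVP//B3LYP-D3(BJ)/def2-SVP raises the barrier, counted from the separated molecules, by 3.1 kcal/mol. On the fourth line, in electronic energy in the gas phase, the change from B3LYP-D3(BJ)/def2-SVP to ωB97M-V/def2-TZVP//B3LYP-D3(BJ)/def2-SVP raises the barrier, counted from the separated molecules, by 4.5 kcal/mol. And on the closing line, in electronic energy in the gas phase, the change from B3LYP-D3(BJ)/def2-SVP to ωB97X-D/def2-TZVP//B3LYP-D3(BJ)/def2-SVP raises the barrier, counted from the separated molecules, by 7.1 kcal/mol.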